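`CC[C@@:7]1(C2CCC2)[CH2:6][C:3](=O)[O:5]1`

The drawn reactant is a four-membered lactone. Its ring atoms are C7, C6, C3 and O5. C7 is a quaternary carbon: besides the ring oxygen O5 and the ring methylene C6, it carries an ethyl group and a cyclobutyl group. C6 bears two hydrogens and links C7 to C3. C3 is the carbonyl carbon, and its bond to O5 closes the ring. The reaction as drawn is `CC[C@@:7]1(C2CCC2)[CH2:6][C:3](=O)[O:5]1>>CC[C:7](C1CCC1)=[O:5].O=[C:3]=[CH2:6]`.

The step drawn here, read from left to right, is a [2+2] cycloreversion of a beta-lactone to a ketene and a carbonyl compound.

On the right stand two molecules. In the ketone `CC[C:7](=[O:5])C1CCC1`, C7 has kept its ethyl and cyclobutyl groups and now bears O5 as its carbonyl oxygen. In ketene `[CH2:6]=[C:3]=O`, C6 is the methylene end and C3 still carries the oxygen that stood outside the ring. No bond of the cyclobutyl group or the ethyl group changes in the drawn step. Two ring bonds have to go: C6-C7 breaks and O5-C3 breaks. C6-C3 rises to a double bond, and so does C7-O5.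

From the structures alone, the forecaster reasoned that stretching C6-C7 would put positive character on C7. That charge should be eased by the ethyl and cyclobutyl groups and by lone-pair donation from O5. The negative character left on C6 should spread into the neighbouring carbonyl group. To the forecaster, both halves of this charge separation looked well supported. O5-C3 was thought to have no comparable support for its own heterolysis. The forecaster expected C6-C7 to stretch ahead of O5-C3, which would loosen only once the carbon-carbon bond was essentially gone. The ring was thought to open into an extended, charge-separated geometry on the way. The forecaster concluded that the path would run in two stages through one transition state. Carbon-carbon cleavage would dominate that transition state, and a downhill phase would then break O5-C3 and form the ketene. The forecaster judged that the transition state would be central, since the carbon-carbon bond should be largely broken there while the carbon-oxygen bond should still be intact. For the height of the barrier, the forecaster reasoned that a ketene would be a high-energy fragment to make and that two ring bonds would have to be paid for. It expected the alkyl groups and the oxygen on C7 to lower that barrier somewhat. The forecaster concluded with one definite number for the barrier.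

The calculation can now be followed along the path, from the lactone onward. The level is B3LYP-D3(BJ)/def2-SVP in the gas phase and the energies are given in electronic energy, unless something else is named; a barrier is counted from the minimum at the reactant end of the path. By bond order is meant the Wiberg bond order in the IAO basis, by charge the IAO charge.

Two things are to be read at each point of the path: the energy, and the state of the two ring bonds that must break. In the ring on the climb, 24% into the stretch of the path in which the bonds change, the electronic energy at B3LYP-D3(BJ)/def2-SVP in the gas phase stands at 34.1 kcal/mol above the minimum at the reactant end of the path; C6-C7 is 1.95 Å long (bond order 0.78), O5-C3 is 1.43 Å long (0.90).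

Where does the transition state lie, and how high does it stand? The transition state comes at 58% of the stretch of the path in which the bonds change. For the place of the saddle point, the blind forecast that the transition state would be central holds: judged by how far the bond changes have come, the transition state is central. The top of the path corresponds to a barrier of 50.4 kcal/mol in electronic energy above the minimum at the reactant end of the path at B3LYP-D3(BJ)/def2-SVP in the gas phase. Beside it stands a barrier of 55.1 kcal/mol in electronic energy above the minimum at the reactant end of the path at ωB97M-V/def2-TZVP//B3LYP-D3(BJ)/def2-SVP in the gas phase. The blind forecast of 50.0 kcal/mol for the barrier in electronic energy above the minimum at the reactant end of the path at B3LYP-D3(BJ)/def2-SVP in the gas phase came out 0.4 kcal/mol too low, which counts as a hit.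

In what sequence do the two ring bonds change? C6-C7 is half changed at 46% of the stretch of the path in which the bonds change, and O5-C3 is half changed at 58% of that stretch. Concerning the sequence, the blind forecast that C6-C7 would change before O5-C3 along the path has the numbers leaning in its favour: they put C6-C7 ahead, though not by enough on every measure for a firm call. As to the shape of the path, the forecast that the path would run in two stages does not hold: the path has a single stage.

On the far side of the transition state, the same ring bonds call for a second look. There, 98% into the stretch of the path in which the bonds change, the electronic energy at B3LYP-D3(BJ)/def2-SVP in the gas phase stands at 36.9 kcal/mol above the minimum at the reactant end of the path; C6-C7 is 2.71 Å long (bond order 0.03), O5-C3 is 2.20 Å long (0.09). At 98% of that stretch the path is not yet at its end: the energy there lies 15.1 kcal/mol above the minimum at the product end of the path. The step as a whole has a 21.8 kcal/mol reaction energy in electronic energy between the minima at the two ends of the path at B3LYP-D3(BJ)/def2-SVP in the gas phase.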